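How far have the new bonds formed at the transition state of this step, and what does that picture cost? The step as drawn: `C(CC1CCN(CC1)C(=O)[CH:4]=[CH2:8])Oc1ccccc1.c1c([C:7]#[N+:5][O-:6])ccc(c1)F>>O=C(N1CCC(CCOc2ccccc2)CC1)[C@H:4]1[CH2:8][C:7](=[N:5][O:6]1)c1ccc(cc1)F`.

The reaction is a cycloaddition of a nitrile oxide to a terminal alkene.

Begin with what the structures show. In the substrate, C4 and C8 are the alkene carbons. C8 is the methylene end, and C4 carries the amide carbonyl, whose nitrogen is part of a six-membered ring bearing a phenoxyethyl chain. In the fluorophenyl nitrile oxide, C7 carries the fluorophenyl ring and is triply bonded to N5, which is bonded to O6. In the product, C8-C7 is a new bond and C4-O6 is a new bond. C8-C4 becomes a single bond, and C7-N5 is drawn as a double bond. The product holds a new five-membered ring. The energies and structures are those of OrbMol v2 (a neural network potential). The potential imitates ωB97M-V/def2-TZVPD. A small network taught on similar steps at the potential's target DFT level corrected geometries and energies alike.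

What has to be known next is the geometry of the saddle point. How long are the two contacts there? The transition state shows 2.10 Å for C8-C7 and 2.30 Å for C4-O6. Beside these stand C8-C7 at 1.50 Å at the product end of the path and C4-O6 at 1.45 Å at the end of the path.

How much bond is present in each contact? The charges and the Wiberg bond orders are from GFN2-xTB. The new bonds appear as C8-C7 with a bond order of 0.29 in the transition state and C4-O6 with a bond order of 0.18. And what of C8-C4, C7-N5 and N5-O6? The same structure has C8-C4 with a bond order of 1.64, C7-N5 with a bond order of 2.07 and N5-O6 with a bond order of 1.37.

Which partner supplies charge to the other? The substrate has given up electron density at the transition state, and the fluorophenyl nitrile oxide has taken up electron density at the transition state.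

Now the cost: how high is this saddle point? Barriers count from the complex of both partners, in gas-phase electronic energy. The calculation arrives at an activation barrier of 19.2 kcal/mol. And where does the step finish? For the ring product, the computed figure is an energy of reaction of -40.4 kcal/mol between the path's two minima. Just one starting arrangement and conformer of the partners was followed.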